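Look at the groups on the reacting atoms in `CCC[C:6]#[N+:9][S-:8].c1coc([CH:5]=[CH2:2])c1>>CCC[C:6]1=[N:9][S:8][CH2:2][C@H:5]1c1ccco1`: a propyl group sits on C6, S8 is bonded to N9, the furan ring sits on C5, and C2 is a bare methylene end. As drawn, from left to right, this step is a 1,3-dipolar cycloaddition of a nitrile sulfide to an alkene. What must change? C6-C5 forms, S8-C2 forms and the ring closes; C6-N9 drops to a double bond and C5-C2 drops to a single bond.

How high should the climb be? The forecaster reasoned that the nitrile sulfide was an unstable and easily polarized dipole that should add readily to the conjugated vinyl group. The forecaster judged that the furan ring beside the new carbon-carbon bond would add some cost on this path. And the energy of the whole step? The forecaster expected a reaction that releases energy. It reasoned that two new sigma bonds would replace the alkene pi bond and the weak pi system of the dipole. The forecaster thought that lost conjugation between the vinyl group and the furan ring would temper the release, and that a weak carbon-sulfur bond would do the same.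

Now you need a convention. The level is ωB97M-V/def2-TZVP//B3LYP-D3(BJ)/def2-SVP in the gas phase and the energies are given in electronic energy, unless something else is named; a barrier is counted from the separated molecules. The calculation gives a 7.2 kcal/mol barrier in electronic energy above the separated molecules at ωB97M-V/def2-TZVP//B3LYP-D3(BJ)/def2-SVP in the gas phase. On the height of this climb, the blind forecast of 11.0 kcal/mol for the barrier in electronic energy above the separated molecules at ωB97M-V/def2-TZVP//B3LYP-D3(BJ)/def2-SVP in the gas phase came out 3.8 kcal/mol too high.

What happens when you change the kind of energy? The next stop is an 8.1 kcal/mol barrier in electronic energy with zero-point energy above the separated molecules at ωB97M-V/def2-TZVP//B3LYP-D3(BJ)/def2-SVP in the gas phase. Enthalpy brings a 7.6 kcal/mol barrier in enthalpy above the separated molecules at ωB97M-V/def2-TZVP//B3LYP-D3(BJ)/def2-SVP in the gas phase. With free energy you reach a 21.3 kcal/mol barrier in free energy (harmonic, 1 atm) above the separated molecules at ωB97M-V/def2-TZVP//B3LYP-D3(BJ)/def2-SVP in the gas phase. Treating the low modes separately yields a 22.0 kcal/mol barrier in free energy (low modes after Grimme, 1 atm) above the separated molecules at ωB97M-V/def2-TZVP//B3LYP-D3(BJ)/def2-SVP in the gas phase.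

What is a standard state? For dissolved species it fixes the concentration at which each one is counted, here a molar concentration in place of a gas pressure. The harmonic treatment then stands at a 19.4 kcal/mol barrier in free energy (harmonic, 1 M) above the separated molecules at ωB97M-V/def2-TZVP//B3LYP-D3(BJ)/def2-SVP in the gas phase. The low-mode treatment stands at a 20.2 kcal/mol barrier in free energy (low modes after Grimme, 1 M) above the separated molecules at ωB97M-V/def2-TZVP//B3LYP-D3(BJ)/def2-SVP in the gas phase.

Now keep the geometries and change the level. The barrier in electronic energy above the separated molecules in the gas phase, always with the saddle point and the minima on both sides as optimised at B3LYP-D3(BJ)/def2-SVP, comes to 3.1 kcal/mol at B3LYP-D3(BJ)/def2-SVP, 3.4 kcal/mol at B3LYP-D3(BJ)/6-31G(d), 2.1 kcal/mol at PBE0-D3(BJ)/def2-SVP, 4.5 kcal/mol at PBE0-D3(BJ)/def2-TZVP and 7.2 kcal/mol at ωB97M-V/def2-TZVP. Against the geometry's own level, in electronic energy in the gas phase, the change from B3LYP-D3(BJ)/def2-SVP to B3LYP-D3(BJ)/6-31G(d)//B3LYP-D3(BJ)/def2-SVP moves the barrier, counted from the separated molecules, by 0.3 kcal/mol, which counts as about the same. The next comparison is this: in electronic energy in the gas phase, the change from B3LYP-D3(BJ)/def2-SVP to PBE0-D3(BJ)/def2-SVP//B3LYP-D3(BJ)/def2-SVP moves the barrier, counted from the separated molecules, by 1.0 kcal/mol, which counts as about the same. Then, in electronic energy in the gas phase, the change from B3LYP-D3(BJ)/def2-SVP to PBE0-D3(BJ)/def2-TZVP//B3LYP-D3(BJ)/def2-SVP raises the barrier, counted from the separated molecules, by 1.4 kcal/mol.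

Solvent comes last. With toluene, going from the gas phase to a conductor-like polarizable continuum model of toluene at B3LYP-D3(BJ)/def2-SVP, in electronic energy, raises the barrier, counted from the separated molecules, by 2.3 kcal/mol, and going from the gas phase to the SMD (solvation model based on density) continuum model of toluene at B3LYP-D3(BJ)/def2-SVP, in electronic energy, raises the barrier, counted from the separated molecules, by 3.3 kcal/mol. With acetonitrile, going from the gas phase to a conductor-like polarizable continuum model of acetonitrile at B3LYP-D3(BJ)/def2-SVP, in electronic energy, raises the barrier, counted from the separated molecules, by 4.4 kcal/mol, and going from the gas phase to the SMD (solvation model based on density) continuum model of acetonitrile at B3LYP-D3(BJ)/def2-SVP, in electronic energy, raises the barrier, counted from the separated molecules, by 4.7 kcal/mol.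

Where does the step lead? The path shows a reaction energy of -29.6 kcal/mol in electronic energy between the minima at the two ends of the path at B3LYP-D3(BJ)/def2-SVP in the gas phase. The step reaches a reaction energy of -39.2 kcal/mol in electronic energy between the minima at the two ends of the path at ωB97M-V/def2-TZVP//B3LYP-D3(BJ)/def2-SVP in the gas phase. The two sides have a reaction energy of -47.0 kcal/mol in electronic energy between the separate, relaxed molecules of the two sides at ωB97M-V/def2-TZVP//B3LYP-D3(BJ)/def2-SVP in the gas phase. The blind forecast of -52.0 kcal/mol for the reaction energy in electronic energy between the separate, relaxed molecules of the two sides at ωB97M-V/def2-TZVP//B3LYP-D3(BJ)/def2-SVP in the gas phase came out 5.0 kcal/mol too low.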